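The forecaster worked from the drawn structures, the bonds that change, the level and the medium, and every number of the calculation stayed hidden from it. The step in question is `[CH2:4]=[O+:3][O-:5].FC(F)(F)C(F)(F)[CH:2]=[CH2:9]>>FC(F)(F)C(F)(F)[C@@H:2]1[O:5][O:3][CH2:4][CH2:9]1`.

The step drawn here, read from left to right, is a 1,3-dipolar cycloaddition of a carbonyl oxide to an alkene.

What do the structures show? Partner A is `[CH2:4]=[O+:3][O-:5]`, which bears O3, C4 and O5, and partner B is `[CH2:9]=[CH:2]C(F)(F)C(F)(F)F`, which bears C2 and C9. Partner A is a chain of three atoms with C4 as its methylene end, O3 in the middle with the formal positive charge, and O5 at the other end with the formal negative charge. Partner B has its double bond between C2 and C9, with the pentafluoroethyl group on C2 and with C9 as the terminal carbon. Two bonds form, C4-C9 and O5-C2. C4-O3 and C9-C2 each drop to a single bond. The product as drawn is a five-membered ring in which two oxygen atoms stand side by side.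

How high should the barrier be? The forecaster argued that a carbonyl oxide would be a reactive dipole with a small gap between its frontier orbitals. It expected a low barrier above the separated molecules for that reason. The forecaster pictured the partners settling into a complex before the saddle point, and it reasoned that this would lower the barrier from the separated molecules further. The pentafluoroethyl group was thought to lower the unoccupied orbital of the alkene and to take electron density away from C9. The forecaster concluded that the barrier would stand slightly above that of an unsubstituted alkene.

What should the transition state look like? The forecaster reasoned that a strongly exothermic step with a low barrier should have an early transition state. It expected both forming bonds to be long at that point. It also expected C4-C9, the bond to the terminal carbon, to be the shorter of the two, and it guessed that O5-C2, the bond to the substituted carbon, would be the longer one.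

Now to the calculation, and to the height of the barrier. The level is B3LYP-D3(BJ)/def2-TZVP//B3LYP-D3(BJ)/def2-SVP in the gas phase and the energies are given in electronic energy, unless something else is named; a barrier is counted from the separated molecules. Over the step from the two molecules to the ring, the calculation finds a -60.4 kcal/mol reaction energy in electronic energy between the separate, relaxed molecules of the two sides at B3LYP-D3(BJ)/def2-TZVP//B3LYP-D3(BJ)/def2-SVP in the gas phase. One figure for the climb is a 5.5 kcal/mol barrier in electronic energy above the complex of the two partners at B3LYP-D3(BJ)/def2-TZVP//B3LYP-D3(BJ)/def2-SVP in the gas phase. The figure from the other starting point is a 0.3 kcal/mol barrier in electronic energy above the separated molecules at B3LYP-D3(BJ)/def2-TZVP//B3LYP-D3(BJ)/def2-SVP in the gas phase. The blind forecast of 5.0 kcal/mol for the barrier in electronic energy above the separated molecules at B3LYP-D3(BJ)/def2-TZVP//B3LYP-D3(BJ)/def2-SVP in the gas phase lies 4.7 kcal/mol over the calculated value.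

What does it cost to bring the two molecules into the shape of the saddle point? The electronic distortion energy of partner A at B3LYP-D3(BJ)/def2-SVP in the gas phase, 2.7 kcal/mol, is smaller than that of partner B, 3.9 kcal/mol. Set against this cost stands an electronic interaction energy of -10.9 kcal/mol between the two distorted partners at the transition state at B3LYP-D3(BJ)/def2-SVP in the gas phase.

Where do the forming bonds stand at the saddle point? The optimised structure is a true saddle point, with a single imaginary frequency of 161i cm-1. Its carbon-carbon contact comes out as C4-C9 measuring 2.51 Å at the transition state. The forecast of 2.20 Å for C4-C9 is 0.31 Å shorter than the calculated value.

The contact between oxygen and carbon comes next, with O5-C2 measuring 2.40 Å. The forecast of 2.32 Å for O5-C2 is 0.08 Å shorter than the calculated value and counts as a hit. The guess that C4-C9 would be the shorter of the two forming bonds does not hold. In the finished ring, the computed structure has C4-C9 measuring 1.54 Å at the product end of the path and O5-C2 measuring 1.41 Å.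

The last question is the position of the saddle point on the path. Charges are IAO charges and bond orders are Wiberg bond orders in the IAO basis, at B3LYP-D3(BJ)/def2-SVP. The forming bonds appear as C4-C9 with a bond order of 0.19 at the transition state and O5-C2 with a bond order of 0.16. The two bonds of the partners that lose order appear as C4-O3 with a bond order of 1.46 and C9-C2 with a bond order of 1.76. On average the two forming bonds stand at 17% of their change in bond order. The blind forecast that the transition state would be early holds: this is an early transition state. This step's reaction energy is better taken from ωB97M-V/def2-TZVP, which on the same geometries gives -70.8 kcal/mol.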